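`[Pd+:3]<-1(<-[P:1](CCC[P:5]1(c1ccccc1)c1ccccc1)(c1ccccc1)c1ccccc1)[CH2:2][CH2:4]c1n2cc(ncc2nc1-c1ccc(F)cc1)C`

The organic partner is an imidazopyrazine, a fused pair of aromatic rings with a methyl group on the pyrazine ring and a fluorophenyl group on the imidazole ring; the imidazole ring also carries a two-carbon chain whose far end, C2, is bound to Pd3, while C4 stands between C2 and the ring: `[Pd+:3]<-1(<-[P:1](CCC[P:5]1(c1ccccc1)c1ccccc1)(c1ccccc1)c1ccccc1)[CH2:2][CH2:4]c1n2cc(ncc2nc1-c1ccc(F)cc1)C>>[PdH+:3]<-1<-2(<-[P:5](CCC[P:1]1(c1ccccc1)c1ccccc1)(c1ccccc1)c1ccccc1)<-[CH:4](=[CH2:2]2)c1c(-c2ccc(cc2)F)nc2n1cc(nc2)C`

What happens here is the loss of a beta hydrogen from a cationic palladium alkyl to the metal. The drawing gives the metal three neighbours at the start: C2 and the phosphorus atoms P1 and P5. In the starting complex Pd3 carries bis(diphenylphosphino)propane, its propane chain joining P1 to P5 and each phosphorus atom bearing two phenyl rings. The source of both geometries and energies is the neural network potential OrbMol v2. On the chain, C4 carries two hydrogens, and H4 is the one in play. In the drawing Pd3-H4 forms while C4-H4 breaks; C4 joins Pd3 as part of the bound alkene. In the final drawing the metal holds H4, both phosphorus atoms and both chain carbons, and the fused rings stay attached at C4.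

Does the starting drawing leave out any contact between the metal and the chain? At the start H4 and C4 are held by Pd3 in an agostic contact, which the drawing does not show. Which groups face each other across the metal, and which arrangements were followed? At the start C2 stands across Pd3 from P5, at the end the former H4 from P1, and no rearranged form was calculated. What charge does the whole complex bear, and does any partner ion stand beside it? The system is a singly charged cation, computed without a counterion.

How does each bond answer along the path? The hydrogen comes first. C4-H4 moves from 1.17 Å in the starting form to 1.66 Å at the top of the barrier. At the top of the barrier Pd3-H4 is 1.59 Å, in the final form 1.57 Å. The chain follows. In the starting form Pd3-C4 is 2.35 Å, at the top of the barrier 2.28 Å; Pd3-C2 moves from 2.03 Å in the starting form to 2.15 Å at the top of the barrier and to 2.31 Å in the final form. At the top of the barrier C2-C4 is 1.41 Å; it is 1.50 Å in the starting form and 1.37 Å in the final form. The phosphorus atoms come last. At the top of the barrier Pd3-P1 stands at 2.32 Å; it is 2.24 Å in the starting form and 2.36 Å in the final form, and Pd3-P5 is 2.35 Å in the starting form, 2.29 Å at the top of the barrier and 2.24 Å in the final form. The angle P5-Pd3-H4 goes from 85° at the top of the barrier to 71° in the final form.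

What do the energies say about this passage? OrbMol v2 approximates ωB97M-V/def2-TZVPD, and a small network trained at this level on like steps corrected the electronic energies. Zero-point energy is not part of the electronic energies, and a hydrogen moves in this step. Counting starts at the starting minimum, with gas-phase electronic energy. The step requires a climb of 3.5 kcal/mol to the saddle point. The path was traced from a single starting conformer. The end lies 1.3 kcal/mol below the start.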